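The groups on and next to the reacting atoms can be read directly from the structures: `CS[CH:1]=[C:6]=O.C1[CH:8]=[CH:4]1>>CS[C@@H:1]1[C:6](=O)[C@H:8]2C[C@@H:4]12`. As drawn, from left to right, this step is a [2+2] cycloaddition of a ketene with an alkene to a cyclobutanone.

The left-hand molecule, `CS[CH:1]=[C:6]=O`, is a ketene with a methylthio group on its terminal carbon. C1 carries that sulfur and one hydrogen and is doubly bonded to C6. C6 carries no hydrogen: it stands between C1 and the oxygen, with a double bond to each. Apart from that oxygen, the sulfur is the one heteroatom attached to a reacting carbon in this step. The right-hand molecule, `[CH:4]1=[CH:8]C1`, is cyclopropene, a three-membered ring of two alkene carbons, C8 and C4, and one methylene carbon. C8 and C4 each carry one hydrogen, and the methylene carbon is bonded to both of them, which places it next to each of these reacting atoms. Neither C8 nor C4 carries a substituent other than this ring methylene.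

Two bonds form. C1-C4 joins the sulfur-bearing ketene carbon to one alkene carbon, and C6-C8 joins the central ketene carbon to the other. C1-C6 drops to a single bond, and C8-C4 drops to a single bond. The product has a new four-membered ring of C1, C6, C8 and C4, which shares C8-C4 with the three-membered ring. C6 now bears the carbonyl oxygen, C1 bears the methylthio group and its hydrogen, and C8 and C4 each keep one hydrogen and the methylene bridge.

Geometries from B3LYP-D3(BJ)/def2-SVP; on them electronic energies in the gas phase, barriers from the separated molecules. 11.8 kcal/mol at B3LYP-D3(BJ)/def2-SVP, 18.4 kcal/mol at ωB97M-V/def2-TZVP: this step's barrier moves by +6.6 kcal/mol between the two. The 87 steps of its class computed alike show +5.5 kcal/mol in the median for that change, eight of ten between +4.8 kcal/mol and +6.7 kcal/mol: this step lies inside that span. In eight of ten or more of these steps the class's median, added to the barrier at B3LYP-D3(BJ)/def2-SVP, gave the barrier at ωB97M-V/def2-TZVP to within 1.2 kcal/mol: on a next step of the class computed alike allow for that much. On this step itself 11.8 kcal/mol with the median added gives 17.3 kcal/mol, 1.1 kcal/mol from the 18.4 kcal/mol at ωB97M-V/def2-TZVP: within that allowance; without the median added the miss is 6.6 kcal/mol; this step is itself among the 87 steps counted.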